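`O=C1CC[N+:4](=[CH2:2])[N-:5]1.c1ccc(C[C:8]#[CH:7])nc1`

Notes for later on this one. On the left, a five-membered ring with a carbonyl carbon, two methylene carbons and two neighbouring nitrogens, N4 and N5. N4 carries the formal positive charge and a double bond out of the ring to the methylene end C2. N5 carries the formal negative charge and sits directly on the carbonyl carbon, so the carbonyl group is next door to one reacting atom. On the right of the plus sign, a terminal alkyne. C7 is the end carbon and holds the hydrogen. C8 is the inner carbon and holds a methylene link, which runs to the pyridine ring at the carbon beside the ring nitrogen. Here is the whole thing as drawn: `O=C1CC[N+:4](=[CH2:2])[N-:5]1.c1ccc(C[C:8]#[CH:7])nc1>>O=C1CC[N:4]2[CH2:2][C:8](Cc3ccccn3)=[CH:7][N:5]12`.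

The step drawn here, read from left to right, is a 1,3-dipolar cycloaddition of an azomethine imine to an alkyne.

Reading across the arrow: two bonds form, C2-C8 and N5-C7. So the methylene end joins the inner alkyne carbon, which keeps its side chain, and the negatively charged nitrogen joins the end carbon, which keeps its hydrogen. C2-N4 is drawn double on the left and single on the right. C8-C7 is drawn triple on the left and double on the right. Both formal charges are gone on the right. The drawn product has two five-membered rings sharing a nitrogen-nitrogen bond. The carbonyl group and the pyridine ring look the same on both sides.

Conventions for these notes: unless something else is named, an energy here is an electronic energy at B3LYP-D3(BJ)/def2-SVP in the gas phase and a barrier is counted from the complex of the two partners. Also, the bond orders are of Wiberg's kind, in the IAO basis and the charges are IAO charges. The path has a single stage.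

How far apart do C2 and C8, and N5 and C7, stand near the start of the stretch? At 2% of the stretch of the path in which the bonds change, the electronic energy at B3LYP-D3(BJ)/def2-SVP in the gas phase is 6.8 kcal/mol above the complex of the two partners, with C2-C8 at 2.67 Å (bond order 0.06), N5-C7 at 2.54 Å (0.07).

What does the climb to the saddle point cost? The climb comes out as a barrier of 14.5 kcal/mol at B3LYP-D3(BJ)/def2-SVP in the gas phase, in electronic energy, above the complex of the two partners. Right beside it goes a barrier of 17.8 kcal/mol at ωB97M-V/def2-TZVP//B3LYP-D3(BJ)/def2-SVP in the gas phase, in electronic energy, above the complex of the two partners.

Where does the transition state lie? The transition state comes at 36% of the stretch of the path in which the bonds change.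

Early or late, going by the bond orders? Early or late is judged here by the bond orders: on average the two forming bonds have come 29% of their way at the transition state (early under 40%, late over 60%), which makes it early; the place on the way, in per cent of the stretch, is a second measure.

For the atoms at the saddle point, look again at C2 with C8 and N5 with C7: at 36% of the stretch of the path in which the bonds change, the electronic energy at B3LYP-D3(BJ)/def2-SVP in the gas phase is 14.5 kcal/mol above the complex of the two partners, with C2-C8 at 2.18 Å (bond order 0.34), N5-C7 at 2.24 Å (0.28).

The path goes on beyond the point at 36% of that stretch: the energy there is still 66.0 kcal/mol above the minimum at the product end of the path. The step has a -51.5 kcal/mol reaction energy at B3LYP-D3(BJ)/def2-SVP in the gas phase, in electronic energy, between the minima at the two ends of the path.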